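At the reactant end two molecules lie side by side and every bond is still as drawn. One is the diazo compound `C[CH:9]=[N+:7]=[N-:2]`, a short chain in which the carbon C9 carries a methyl group and a hydrogen and is joined to N7, which in turn is joined to the terminal nitrogen N2. The other is the quinone `CC(=O)[C:5]1=[CH:4]C(=O)C=CC1=O`, a six-membered ring with two ketone groups. Its ring carbon C5 carries an acetyl group, and the neighbouring ring carbon C4 carries only a hydrogen.

The product is `CC(=O)[C@:5]12C(=O)C=CC(=O)[C@H:4]1[C@H:9](C)[N:7]=[N:2]2`. Reading it against the starting materials, two bonds form: C9-C4 is a new bond between carbons, and N2-C5 is a new bond from the terminal nitrogen to the carbon with the acetyl group. C4-C5 and C9-N7 each drop to a single bond, and so a new five-membered ring made of C9, N7, N2, C5 and C4 is fused onto the quinone ring. At the transition state the reacting atoms form a ring of five atoms, with a carbonyl group s-cis to the reacting double bond beside it.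

That leaves three things open. How high is the climb? Where on the path does the transition state lie? Do the two new bonds close as a pair, or one and then the other?

Two conventions are needed for what comes next. For the energies, what follows is electronic energy at B3LYP-D3(BJ)/def2-SVP in the gas phase wherever nothing else is named, with each barrier counted from the complex of the two partners. For the bonds, by bond order is meant the Wiberg bond order in the IAO basis, by charge the IAO charge.

Start at the reactant end of the stretch and look at the two gaps that have to close, the one from C9 to C4 and the one from N2 to C5. In the calculation, at 3% of the stretch of the path in which the bonds change the electronic energy at B3LYP-D3(BJ)/def2-SVP in the gas phase is 1.6 kcal/mol above the complex of the two partners, with C9-C4 at 2.50 Å (bond order 0.14), N2-C5 at 2.72 Å (0.06).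

The next thing to look for is the top of the path. According to the computed path, the transition state lies at 29% of the stretch of the path in which the bonds change. The climb to it comes out as a 4.7 kcal/mol barrier in electronic energy above the complex of the two partners at B3LYP-D3(BJ)/def2-SVP in the gas phase. A second energy on the same geometries gives a 4.4 kcal/mol barrier in electronic energy above the complex of the two partners at ωB97M-V/def2-TZVP//B3LYP-D3(BJ)/def2-SVP in the gas phase.

Now to the sequence of the two new bonds. Each of them has a midpoint of its own change that can be placed on the path. For the carbon-carbon bond, C9-C4 is half changed at 35% of the stretch of the path in which the bonds change. For the carbon-nitrogen bond, N2-C5 is half changed at 69% of that stretch. As for the sequence itself, along the path C9-C4 changes before N2-C5.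

What remains is the product end. There the things to look at are again the two new bonds of the five-membered ring, and where the energy stands once the ring is closed. The optimised path shows that at 99% of the stretch of the path in which the bonds change the electronic energy at B3LYP-D3(BJ)/def2-SVP in the gas phase is 15.2 kcal/mol below the complex of the two partners, with C9-C4 at 1.57 Å (bond order 0.93), N2-C5 at 1.60 Å (0.85).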